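In `CO[C:1](=[CH2:9])[N-:6][N+:4]#[C:7]c1ccccc1`, C1 carries a methoxy group and is double-bonded to the methylene carbon C9, which bears two hydrogens and no further group. The methoxy group stands next to C9, one of the two carbons that become joined. The other carbon, C7, carries a phenyl group directly. C1 is also joined to N6, which bears the formal negative charge, and N6 is joined to N4, which bears the formal positive charge. N4 is triply bonded to C7. C9, C1, N6, N4 and C7 lie in one open chain, with the methylene carbon at one end and the phenyl-bearing carbon at the other. In the reaction the two ends of this chain meet: C7-C9 forms, and it is the one bond of the step that is drawn as new. C1-C9 drops to a single bond, N6-C1 rises to a double bond, and C7-N4, drawn triple in the reactant, drops to a double bond. The product `CO[C:1]1=[N:6][N:4]=[C:7](c2ccccc2)[CH2:9]1` is neutral and holds a new ring of five atoms. In it, C9 is a methylene joined to both C1 and C7.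

We have computed 34 reactions of this reaction's class ourselves and counted them into a card (the numbers of one class's reactions, counted together); as drawn, each of them is a 1,5-electrocyclisation of an N-vinyl nitrile imine; all of them start from an N-vinyl nitrile imine with phenyl on the nitrile carbon and a group on the vinyl carbon that bears nitrogen. The level is ωB97M-V/def2-TZVP//B3LYP-D3(BJ)/def2-SVP in the gas phase, the energies are electronic, and a barrier counts from the minimum at the reactant end of the path. The card's barriers: median 13.3 kcal/mol; eight in ten from 11.8 kcal/mol to 14.4 kcal/mol. Tried on its own members, each left out in turn, the median of the others misses the calculated barrier by 0.8 kcal/mol on the mean; 91% of these estimates lie within two kcal/mol. Left out in its turn, this reaction is given 13.3 kcal/mol. This reaction's calculated barrier is 10.8 kcal/mol. Held against the range that eight in ten of the card's barriers fill, this barrier lies under its lower end. By 2.5 kcal/mol the estimate is too high: a miss larger than the card's mean error, 0.8 kcal/mol. At the saddle point, the card has C7-C9 between 2.39 Å and 2.45 Å in eight of ten reactions and estimates 2.41 Å; calculated: 2.49 Å.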